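`[H]/N=[C:2](/[C:8](=C)[C:3](C)=O)[NH2:6]`

The bonds to be made or broken, and the one that changes its order, are C3-N6, C3-C8, C2-N6 and C2-C8 in the reaction `[H]/N=[C:2](/[C:8](=C)[C:3](C)=O)[NH2:6]>>C[C:3](=O)[NH2:6].C=[C:8]=[C:2]=N`. The bonds that change in this step: a carbon-nitrogen bond forms, a carbon-carbon bond breaks, a carbon-nitrogen bond breaks and a carbon-carbon single bond becomes a double bond; the members of its class, steps that start from one molecule, drawn from two public data sets and recomputed here, share this pattern. Of a structure only the changing bonds, and which of them have an atom in common, decide on membership; 10 non-hydrogen atoms is the largest member's size. The reactant `[H]/N=[C:2](\[NH2:6])[C:8](=C)[C:3](C)=O` is one open-chain molecule, an amidine whose carbon C2 carries the amino nitrogen N6, an imine nitrogen with one hydrogen, and the alkene carbon C8. C8 bears a terminal methylene group through its double bond and is joined by single bonds to C2 and to the ketone carbon C3. C3 carries a methyl group and the carbonyl oxygen. Two atoms, C2 and C8, lie between N6 and C3 in the chain. At the saddle point the reacting atoms C2, C8, C3 and N6 form a ring of four atoms. The C3-N6 bond forms, the C3-C8 and C2-N6 bonds break, and C2-C8 rises to a double bond, which splits the molecule into two products. In `C[C:3]([NH2:6])=O`, acetamide, C3 bears the amino nitrogen N6 in place of C8. The other product, `C=[C:8]=[C:2]=N`, is a cumulated chain: C8 has double bonds to the methylene carbon and to C2, and C2 has double bonds to C8 and to the imine nitrogen. In this class one molecule passes through the saddle point; its barriers here are measured from the minimum at the reactant end of the path, at B3LYP-D3(BJ)/def2-SVP, gas phase, on that level's own geometries and harmonic frequencies. Vibrations keep half a quantum each even at absolute zero: the zero-point energy; its change on the way to the saddle point goes into the barrier. This step's barrier is 74.9 kcal/mol in electronic energy and 71.8 kcal/mol with zero-point energy: a correction of -3.1 kcal/mol. 387 steps of the class are counted: their median correction is -2.6 kcal/mol, and four of five run from -3.4 kcal/mol to -1.6 kcal/mol; this step's correction lies inside that range. An estimate for a further step of the class: its electronic barrier with 2.6 kcal/mol taken off, give or take 1.0 kcal/mol; at least four counted steps in five bear that out. On this step the rule predicts 72.3 kcal/mol, the calculation finds 71.8 kcal/mol, 0.5 kcal/mol away, inside the margin.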